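`COC(=O)[C:3]1=[CH:5][CH:4]=[CH:9]C1.c1coc([CH:7]=[O:6])n1`

Start with the ring of six reacting atoms at the saddle point, C3, C5, C4, C9, C7 and O6, and with the step that brings them there: `COC(=O)[C:3]1=[CH:5][CH:4]=[CH:9]C1.c1coc([CH:7]=[O:6])n1>>COC(=O)[C@@:3]12C[C@@H:9]([CH:4]=[CH:5]1)[C@@H:7](c1ncco1)[O:6]2`. The step drawn here, read from left to right, is a hetero-Diels-Alder reaction of a diene with a heterodienophile.

What can you read off the drawing? On the left, C3 carries the ester group and is double-bonded to C5, and C4 is double-bonded to C9. The partner brings the carbon-oxygen double bond C7-O6. Two bonds form: C9-C7 and C3-O6. C4-C5 rises to a double bond, while C5-C3, C9-C4 and C7-O6 each drop to a single bond. The saddle point is endo and s-trans: the non-reacting carbonyl group on C3 has its oxygen on the side of its bond to C3 away from the double bond C5-C3.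

The saddle point and the minima on both sides were optimised at B3LYP-D3(BJ)/def2-SVP in the gas phase, and every other level you meet today is a single point on those geometries. So what do you want to know? How high is the barrier at each level? How far apart do the levels put it? And what becomes of the reaction energy?

What follows is electronic energy at B3LYP-D3(BJ)/def2-SVP in the gas phase, with each barrier counted from the separated molecules, wherever nothing else is named. Your starting value is an 18.1 kcal/mol barrier at B3LYP-D3(BJ)/def2-SVP in the gas phase, in electronic energy, above the separated molecules. Keep the functional and take another basis set, and you find a 17.6 kcal/mol barrier at B3LYP-D3(BJ)/6-31G(d)//B3LYP-D3(BJ)/def2-SVP in the gas phase, in electronic energy, above the separated molecules. Turn to another functional on the original basis set, and on the same geometries you have a 14.4 kcal/mol barrier at PBE0-D3(BJ)/def2-SVP//B3LYP-D3(BJ)/def2-SVP in the gas phase, in electronic energy, above the separated molecules. Two more functionals remain, each with its own basis set. The first of them yields a 19.6 kcal/mol barrier at M06-2X/6-311+G(d,p)//B3LYP-D3(BJ)/def2-SVP in the gas phase, in electronic energy, above the separated molecules. The other yields a 19.4 kcal/mol barrier at ωB97M-V/def2-TZVP//B3LYP-D3(BJ)/def2-SVP in the gas phase, in electronic energy, above the separated molecules.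

Now the reaction energies. You start from a reaction energy of -1.6 kcal/mol at B3LYP-D3(BJ)/def2-SVP in the gas phase, in electronic energy, between the separate, relaxed molecules of the two sides. The other basis set gives a reaction energy of -1.8 kcal/mol at B3LYP-D3(BJ)/6-31G(d)//B3LYP-D3(BJ)/def2-SVP in the gas phase, in electronic energy, between the separate, relaxed molecules of the two sides. The next level on those geometries gives a reaction energy of -10.3 kcal/mol at PBE0-D3(BJ)/def2-SVP//B3LYP-D3(BJ)/def2-SVP in the gas phase, in electronic energy, between the separate, relaxed molecules of the two sides. Then comes a reaction energy of -6.6 kcal/mol at M06-2X/6-311+G(d,p)//B3LYP-D3(BJ)/def2-SVP in the gas phase, in electronic energy, between the separate, relaxed molecules of the two sides. The last entry is a reaction energy of -7.6 kcal/mol at ωB97M-V/def2-TZVP//B3LYP-D3(BJ)/def2-SVP in the gas phase, in electronic energy, between the separate, relaxed molecules of the two sides.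

And the barriers, set against the geometry's own level? Take the levels in the same order. From B3LYP-D3(BJ)/def2-SVP to B3LYP-D3(BJ)/6-31G(d)//B3LYP-D3(BJ)/def2-SVP the barrier, counted from the separated molecules, moves by 0.5 kcal/mol: the two values count as about the same; both barriers are in electronic energy in the gas phase. Next, from B3LYP-D3(BJ)/def2-SVP to PBE0-D3(BJ)/def2-SVP//B3LYP-D3(BJ)/def2-SVP the barrier, counted from the separated molecules, falls by 3.7 kcal/mol; both barriers are in electronic energy in the gas phase. Then, from B3LYP-D3(BJ)/def2-SVP to M06-2X/6-311+G(d,p)//B3LYP-D3(BJ)/def2-SVP the barrier, counted from the separated molecules, rises by 1.5 kcal/mol; both barriers are in electronic energy in the gas phase. Finally, from B3LYP-D3(BJ)/def2-SVP to ωB97M-V/def2-TZVP//B3LYP-D3(BJ)/def2-SVP the barrier, counted from the separated molecules, rises by 1.3 kcal/mol; both barriers are in electronic energy in the gas phase.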